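Start with what hangs on the carbons that react. In the diene `FC(F)(F)[C:6]([CH:8]=[CH2:3])=[CH2:7]` the chain runs C7, C6, C8, C3. The trifluoromethyl group sits on C6, an inner carbon of that chain, and C8 beside it carries one hydrogen. C7 and C3 are the bare methylene ends. In the alkene `CC(=O)/[CH:2]=[CH:4]/Cl` each of the two double-bonded carbons has one hydrogen and one substituent: C2 carries an acetyl group and C4 a chlorine, and the two groups stand trans across the double bond. The ketone carbonyl is attached directly to C2, and the chlorine is attached directly to C4.

The whole change is `FC(F)(F)[C:6]([CH:8]=[CH2:3])=[CH2:7].CC(=O)/[CH:2]=[CH:4]/Cl>>CC(=O)[C@H:2]1[CH2:7][C:6](C(F)(F)F)=[CH:8][CH2:3][C@@H:4]1Cl`. C3, one end of the diene, reaches the chlorine-bearing carbon, and C3-C4 forms. C7, the other end, reaches the acetyl-bearing carbon, and C7-C2 forms. Inside the old diene, C8-C6 rises to a double bond, while C3-C8 and C6-C7 each drop to a single bond. C4-C2 drops to a single bond as well. Nothing leaves either molecule. At the transition state the reacting atoms form a ring of six atoms, and this path is endo, with the diene s-cis.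

The product `CC(=O)[C@H:2]1[CH2:7][C:6](C(F)(F)F)=[CH:8][CH2:3][C@@H:4]1Cl` is a cyclohexene, a six-membered carbon ring with its one double bond between C6 and C8. The trifluoromethyl group stays on C6, now a carbon of that ring double bond. C7 and C3 are now ring methylenes. The acetyl group on C2 and the chlorine on C4 sit on neighbouring ring carbons, each with one hydrogen and a defined configuration as drawn. C7 stands between C2 and C6, so one ring carbon separates the acetyl-bearing carbon from the trifluoromethyl-bearing carbon.

This reaction's class has a card, which rests on 49 reactions of our own computing; each is, as drawn, a Diels-Alder reaction, and has a path that joins its two ends; all of them are computed here along the path that puts the dienophile's carbonyl, cyano or nitro group endo (under the diene, towards its two inner carbons) and places the carbon that bears it 1,3 to the diene's substituted carbon on the new ring, and pair a 2-substituted open-chain diene with an (E)-1,2-disubstituted alkene. The level is ωB97M-V/def2-TZVP//B3LYP-D3(BJ)/def2-SVP in the gas phase, the energies are electronic, and a barrier counts from the separated molecules. From 15.5 kcal/mol to 25.4 kcal/mol run the middle eight tenths of the card's barriers; the median of all is 19.3 kcal/mol. Tried on its own members, each left out in turn, the median of the others misses the calculated barrier by 3.1 kcal/mol on the mean; 37% of these estimates lie within two kcal/mol. Left out in its turn, this reaction is given 19.3 kcal/mol. Its calculated barrier is 15.6 kcal/mol. That lies at the lower edge of the span of the card's middle eight tenths. At 3.7 kcal/mol too high, the estimate's miss is larger than the card's mean error of 3.1 kcal/mol. At the saddle point, for C3-C4 eight of ten of the card's reactions have 2.07 Å to 2.22 Å, the card estimates 2.15 Å, and the calculation gives 2.17 Å; for C7-C2 eight of ten of the card's reactions have 2.24 Å to 2.47 Å, the card estimates 2.32 Å, and the calculation gives 2.38 Å. As judged by how far its bonds have changed, the saddle point is early.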